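Notes to self on the ring opening of `O=C1NCCO1`, labelled `O=C1O[CH2:6][CH2:9][NH:5]1`.

Start with what the drawing shows. The reactant is a five-membered ring. N5 carries one hydrogen and sits between the carbonyl carbon and C9. C9 is a methylene carbon, joined to N5 and to C6, and H9 is one of its hydrogens. C6 is the other methylene carbon, and its ring neighbours are C9 and the ring oxygen, which leads back to the carbonyl carbon.

The product is `O=C(O[CH3:6])[NH+:5]=[CH-:9]`, an open chain. Reading one drawing against the other: C9-C6 breaks, which opens the ring. C9-H9 breaks and C6-H9 forms, so C6 ends as a methyl group on the oxygen. C9 keeps one hydrogen and a formal negative charge, and N5 is drawn with a formal positive charge. N5-C9 is single in the reactant and rises to a double bond in the product drawing. At the saddle point the reacting atoms form a ring of three atoms.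

The whole step as drawn is `O=C1O[CH2:6][CH2:9][NH:5]1>>O=C(O[CH3:6])[NH+:5]=[CH-:9]`.

Convention for the energies: the level is B3LYP-D3(BJ)/def2-SVP in the gas phase and the energies are given in electronic energy, unless something else is named; a barrier is counted from the minimum at the reactant end of the path.

Questions to keep open. How high is the climb at the level that gave the geometries? How does the number move at the other two functionals?

For the starting value, the calculation gives a 91.2 kcal/mol barrier in electronic energy above the minimum at the reactant end of the path at B3LYP-D3(BJ)/def2-SVP in the gas phase. The energy change of the step comes out as a reaction energy of 69.8 kcal/mol in electronic energy between the minima at the two ends of the path at B3LYP-D3(BJ)/def2-SVP in the gas phase.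

Next functional: the calculation gives a 94.2 kcal/mol barrier in electronic energy above the minimum at the reactant end of the path at M06-2X/def2-TZVP//B3LYP-D3(BJ)/def2-SVP in the gas phase. As for the shift, going from B3LYP-D3(BJ)/def2-SVP to M06-2X/def2-TZVP//B3LYP-D3(BJ)/def2-SVP, in electronic energy in the gas phase, raises the barrier, counted from the minimum at the reactant end of the path, by 3.0 kcal/mol. Beside it stands a reaction energy of 69.7 kcal/mol in electronic energy between the minima at the two ends of the path at M06-2X/def2-TZVP//B3LYP-D3(BJ)/def2-SVP in the gas phase.

Third functional: the calculation gives a 93.6 kcal/mol barrier in electronic energy above the minimum at the reactant end of the path at ωB97M-V/def2-TZVP//B3LYP-D3(BJ)/def2-SVP in the gas phase. The step comes with a reaction energy of 69.8 kcal/mol in electronic energy between the minima at the two ends of the path at ωB97M-V/def2-TZVP//B3LYP-D3(BJ)/def2-SVP in the gas phase. As for the shift here, going from B3LYP-D3(BJ)/def2-SVP to ωB97M-V/def2-TZVP//B3LYP-D3(BJ)/def2-SVP, in electronic energy in the gas phase, raises the barrier, counted from the minimum at the reactant end of the path, by 2.4 kcal/mol.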